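Notes to self. Bonds first, reading `CS[C:4](=[S:9])[O:7][c:3]1cccc(Cl)c1>>CS[C:4]([S:9][c:3]1cccc(Cl)c1)=[O:7]`: C3-S9 forms and C3-O7 breaks. C3 is a carbon of the aromatic ring, and the chlorine stands meta to it. O7 and S9 both sit on C4, which also carries the methylthio group and stays bonded to both of them throughout the drawing. On that central carbon, C4-S9 drops to a single bond and O7-C4 rises to a double bond. As drawn, from left to right, this step is a 1,3 shift of an aryl group from oxygen to sulfur in O-aryl thiono compounds.

Where the numbers come from: the saddle point and the minima on both sides were optimised at B3LYP-D3(BJ)/def2-SVP in the gas phase, and that level is the geometry's own. PBE0-D3(BJ)/def2-SVP and ωB97X-D/def2-TZVP are single points on those geometries.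

Open for me: what does leaving the geometry's own level do to the barrier? How high is the barrier at each of the three levels? And what is the energy of the whole step at each of them?

Convention for these notes: unless the sentence names something else, read every energy as electronic energy at B3LYP-D3(BJ)/def2-SVP in the gas phase and every barrier as measured from the reactant at its lowest located minimum.

Shifts come first, one level at a time. With the basis set kept and the functional swapped, in electronic energy in the gas phase, the change from B3LYP-D3(BJ)/def2-SVP to PBE0-D3(BJ)/def2-SVP//B3LYP-D3(BJ)/def2-SVP moves the barrier, counted from the reactant at its lowest located minimum, by 0.8 kcal/mol: the two values count as about the same. With functional and basis set both swapped, in electronic energy in the gas phase, the change from B3LYP-D3(BJ)/def2-SVP to ωB97X-D/def2-TZVP//B3LYP-D3(BJ)/def2-SVP raises the barrier, counted from the reactant at its lowest located minimum, by 1.7 kcal/mol.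

Now the barriers themselves, with the geometry's own level at the head of the row: on the geometries optimised at B3LYP-D3(BJ)/def2-SVP, the saddle point's and those of the minima on both sides, the barrier in electronic energy above the reactant at its lowest located minimum in the gas phase comes to 39.9 kcal/mol at B3LYP-D3(BJ)/def2-SVP, 40.7 kcal/mol at PBE0-D3(BJ)/def2-SVP and 41.6 kcal/mol at ωB97X-D/def2-TZVP.

Last, reactant against product for the whole step, in the same order of levels. The calculation gives a reaction energy of -13.4 kcal/mol at B3LYP-D3(BJ)/def2-SVP in the gas phase, in electronic energy, between the reactant and the product, each at its lowest located minimum. The first single point comes to a reaction energy of -13.6 kcal/mol at PBE0-D3(BJ)/def2-SVP//B3LYP-D3(BJ)/def2-SVP in the gas phase, in electronic energy, between the reactant and the product, each at its lowest located minimum. The second single point comes to a reaction energy of -15.5 kcal/mol at ωB97X-D/def2-TZVP//B3LYP-D3(BJ)/def2-SVP in the gas phase, in electronic energy, between the reactant and the product, each at its lowest located minimum.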